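I start at the reactant end, with both molecules as drawn and every bond still in its place. The reaction reads `c1ccc([N+:3](=[CH2:8])[O-:7])cc1.CS[C:5]#[CH:6]>>CS[C:5]1=[CH:6][O:7][N:3](c2ccccc2)[CH2:8]1`. I take the left partner, `c1ccc([N+:3](=[CH2:8])[O-:7])cc1`. N3 carries the phenyl ring, O7 and the methylene carbon C8. N3 bears the formal positive charge and O7 the formal negative one. C8-N3 is drawn double. Now the right partner, `CS[C:5]#[CH:6]`. C5 and C6 share a triple bond. C5 carries the sulfur with its methyl group, and C6 carries a hydrogen. Next I read the right side, `CS[C:5]1=[CH:6][O:7][N:3](c2ccccc2)[CH2:8]1`. I see one new ring there. It has five atoms. I walk round it: C5, C6, O7, N3, C8, and back to C5. O7 stays on N3, and N3 keeps the phenyl ring. I note what has to happen. Two bonds form, C8-C5 and O7-C6. C8-N3 drops to a single bond. C5-C6 is drawn double on the right side, where the left side has it triple. The phenyl ring and the sulfur with its methyl group stay as they are.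

The step drawn here, read from left to right, is a 1,3-dipolar cycloaddition of a nitrone to an alkyne.

I want numbers now, and I fix their terms. From here on, the level is B3LYP-D3(BJ)/def2-SVP in the gas phase, the energies are given in electronic energy and a barrier is counted from the complex of the two partners, unless something else is named. Throughout, the bond orders are of Wiberg's kind, in the IAO basis and the charges are IAO charges.

I commit to watching two pairs of atoms: C8 with C5, and O7 with C6. At 4% of the stretch of the path in which the bonds change, the electronic energy at B3LYP-D3(BJ)/def2-SVP in the gas phase is 3.7 kcal/mol above the complex of the two partners, with C8-C5 at 2.73 Å (bond order 0.06), O7-C6 at 2.48 Å (0.08).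

Where does the transition state lie for the forming bonds C8-C5 and O7-C6? The transition state lies at 41% of the stretch of the path in which the bonds change. How high is the barrier there? The climb comes out as a barrier of 9.3 kcal/mol in electronic energy above the complex of the two partners at B3LYP-D3(BJ)/def2-SVP in the gas phase. Right beside it I set a barrier of 12.6 kcal/mol in electronic energy above the complex of the two partners at ωB97M-V/def2-TZVP//B3LYP-D3(BJ)/def2-SVP in the gas phase.

Does the transition state count as early or late for C8-C5 and O7-C6? At the transition state the two forming bonds stand, on average, at 29% of their change in bond order; under 40% counts as early and over 60% as late, so it is early; the per cent of the stretch measures something else, the place on the way. Along the path the bonds change in one stage.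

I go back to C8 and C5, and to O7 and C6. At 96% of the stretch of the path in which the bonds change, the electronic energy at B3LYP-D3(BJ)/def2-SVP in the gas phase is 35.1 kcal/mol below the complex of the two partners, with C8-C5 at 1.59 Å (bond order 0.94), O7-C6 at 1.48 Å (0.95). At 96% of that stretch the path is not yet at its end: the energy there lies 12.4 kcal/mol above the minimum at the product end of the path. The calculation gives a -47.5 kcal/mol reaction energy in electronic energy between the minima at the two ends of the path at B3LYP-D3(BJ)/def2-SVP in the gas phase.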